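Good morning. Before you read on, ask yourself what the forecaster thought on first seeing these structures: `CN(C)C(=O)[C@@H]1C[C@H:8]2[N:3]=[N:7][C@:9]1(C)[N:4]=[N:1]2>>CN(C)C(=O)[C@@H]1C[CH:8]=[N:3][N:7]=[C:9]1C.[N:1]#[N:4]`. The step drawn here, read from left to right, is a retro-Diels-Alder loss of dinitrogen from the bicyclic adduct of an azine and an alkene.

Let us read the drawing the way the forecaster did. C8 and C9 are the bridgeheads of the cage. Three bridges join them: N3 and N7, N1 and N4, and a bridge of two carbons. C9 carries the methyl group and is joined to the carbon with the dimethylamide group. C8 carries a hydrogen and is joined to the methylene carbon. Two bonds break: C9-N4 and N1-C8. N4-N1 rises to a triple bond and departs as dinitrogen. C9-N7 and C8-N3 each rise to a double bond, and N3-N7 drops to a single bond. What stays behind is a six-membered ring.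

So what would you say about the barrier? The forecaster thought first of what departs. It reasoned that the loss of a very stable diatomic should make the step strongly downhill. The forecaster concluded that the barrier should therefore be low. The forecaster argued that cages of this type should fall apart with ease. It concluded that one firm figure for the barrier could be named on those grounds.

Next, what would you guess for the two breaking bonds? The forecaster reasoned that C9, a fully substituted carbon with its methyl group, should carry developing radical or cationic character with greater ease. The bond C9-N4 should therefore be the longer of the two at the transition state. The forecaster expected N1-C8, at the carbon with the hydrogen, to be stretched slightly less.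

And the look of the transition state? The forecaster reasoned that a strongly downhill step with a low barrier should have an early transition state. It expected both bonds to be stretched moderately beyond their normal length.

Now open the calculation, and take the energies to begin with. Energies are given in free energy (low modes after Grimme, 1 M) at ωB97M-V/def2-TZVP//B3LYP-D3(BJ)/def2-SVP in the gas phase, unless something else is named, and a barrier is counted from the reactant at its lowest located minimum. For the overall balance of the step, you have a reaction energy in free energy (low modes after Grimme, 1 M) between the separate, relaxed molecules of the two sides at ωB97M-V/def2-TZVP//B3LYP-D3(BJ)/def2-SVP in the gas phase that comes to -51.0 kcal/mol. How high is the climb on the way there? The calculation gives a 10.4 kcal/mol barrier in free energy (low modes after Grimme, 1 M) above the reactant at its lowest located minimum at ωB97M-V/def2-TZVP//B3LYP-D3(BJ)/def2-SVP in the gas phase. The blind forecast of 15.0 kcal/mol for the barrier in free energy (low modes after Grimme, 1 M) above the reactant at its lowest located minimum at ωB97M-V/def2-TZVP//B3LYP-D3(BJ)/def2-SVP in the gas phase lies 4.6 kcal/mol over the calculated value.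

What does the path look like? The path runs in one stage.

Now go to the geometry, and start from the cage, with C9-N4 measuring 1.48 Å at the reactant end of the path and N1-C8 measuring 1.47 Å. At the saddle point the optimised structure has C9-N4 measuring 1.83 Å at the transition state. The forecast of 2.05 Å for C9-N4 is 0.22 Å longer than the calculated value. Turn to the other breaking bond, and you find N1-C8 measuring 1.79 Å. The forecast of 1.95 Å for N1-C8 is 0.16 Å longer than the calculated value. Set side by side, N1-C8 at the transition state, 1.79 Å, is shorter than C9-N4, 1.83 Å.

Lengths alone leave a question open: how far has each bond come? The charges are IAO charges and the bond orders are of Wiberg's kind, in the IAO basis, at B3LYP-D3(BJ)/def2-SVP. Look at the two breaking bonds to begin with. The bond order of C9-N4 at the transition state, 0.54, and that of N1-C8, 0.58, are about the same. What about the ring that stays behind? There the structure has a C9-N7 bond order of 1.27 at the transition state, a C8-N3 bond order of 1.27 and an N3-N7 bond order of 1.54. The departing pair of nitrogens shows an N4-N1 bond order of 2.35.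

What do those nitrogens carry in charge? They start with a charge of -0.11 e on N4 at the reactant end of the path and a charge of -0.10 e on N1. At the transition state you read a charge of -0.05 e on N4 at the transition state and a charge of -0.03 e on N1.

Now put the progress of the two bonds on one scale. C9-N4 stands at 43% of its change in bond order, and N1-C8 stands at 41% of its change in bond order. On average the two breaking bonds stand at 42% of their change in bond order. C9-N4 and N1-C8 are about equally far along at the transition state. Along the path C9-N4 and N1-C8 change together. For the pair, the calculation also has a synchronicity of 0.97 at the transition state.

So where on the path does the saddle point stand? The blind forecast that the transition state would be early does not hold: the transition state is central.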